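Two bonds have to form in `CC(C)/[CH:8]=[S+:7]/[O-:3].C/[CH:1]=[CH:5]/c1ccco1>>CC(C)[C@@H:8]1[S:7][O:3][C@H:1](C)[C@H:5]1c1ccco1`: C8-C5 and O3-C1. The step drawn here, read from left to right, is a 1,3-dipolar cycloaddition of a sulfine (a thiocarbonyl oxide) to an alkene. The sulfine is `CC(C)/[CH:8]=[S+:7]/[O-:3]`. Its carbon, C8, carries an isopropyl group and one hydrogen and is double-bonded to S7. S7 carries the formal positive charge and is singly bonded to O3, which carries the formal negative charge. As drawn, the isopropyl group and O3 stand on opposite sides of that double bond. The alkene is `C/[CH:1]=[CH:5]/c1ccco1`. Each of its two carbons carries one hydrogen. C1 bears a methyl group, and C5 bears a furan ring, attached through the ring carbon next to the ring oxygen. The methyl group and the furan ring are drawn trans across the double bond. The new bonds pair the atoms in one way: C8 joins C5, the carbon with the furan ring, and O3 joins C1, the carbon with the methyl group. S7 takes on no new partner. C8-S7 drops to a single bond, and C5-C1 drops to a single bond. S7-O3 is drawn as a single bond on both sides of the arrow. At the saddle point the reacting atoms form a ring of five atoms, and the transition state is endo. Endo and exo go by the alkene's methyl group here, and not by its aryl group. The product, `CC(C)[C@@H:8]1[S:7][O:3][C@H:1](C)[C@H:5]1c1ccco1`, has a new five-membered ring of one sulfur, one oxygen and three carbons, and S7 and O3 now carry no formal charge. The isopropyl group, the furan ring and the methyl group sit on the neighbouring ring carbons C8, C5 and C1, each with one hydrogen and each drawn as a stereocentre. On geometries from B3LYP-D3(BJ)/def2-SVP throughout: electronic energies in the gas phase, with barriers from the separated molecules. From B3LYP/def2-SVP to B3LYP-D3(BJ)/def2-SVP this step's barrier goes from 19.4 kcal/mol to 7.8 kcal/mol: by -11.6 kcal/mol. The class's own record, 423 steps computed alike: a median move of -10.3 kcal/mol, eight of ten from -12.4 kcal/mol to -8.1 kcal/mol: this step lies inside that span. The barrier at B3LYP/def2-SVP with the class's median added came within 2.2 kcal/mol of the barrier at B3LYP-D3(BJ)/def2-SVP in eight of ten or more of these steps: allow for as much on a next step of the class. Held against this step: the sum, 9.1 kcal/mol, lies 1.3 kcal/mol from the barrier at B3LYP-D3(BJ)/def2-SVP, 7.8 kcal/mol: inside the allowance. The def2-SVP basis is too small for the bonds of oxidised sulfur. On the same geometries the more reliable ωB97M-V/def2-TZVP gives this step a barrier of 18.8 kcal/mol.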